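Let us put the step on the board: `O=[N+]([O-])[c:5]1nc[cH:9][n:1][n:8]1.COc1cccc([C:2]#[CH:3])c1>>COc1cccc(-[c:2]2[c:5]([N+](=O)[O-])nc[cH:9][cH:3]2)c1.[N:1]#[N:8]`. Two bonds have to form, C5-C2 and C9-C3, and two have to break, C5-N8 and N1-C9. The step drawn here, read from left to right, is a Diels-Alder reaction of a triazine or pyridazine with an alkyne in which dinitrogen leaves in the same kinetic step. From the saddle point the path followed at this level leads down to the aromatic ring and dinitrogen and passes the bicyclic adduct's geometry without stopping at a minimum.

Let us name the players. Partner A is `O=[N+]([O-])[c:5]1nc[cH:9][n:1][n:8]1`, which bears N1, C5, N8 and C9, and partner B is `[CH:3]#[C:2]c1cccc(OC)c1`, which bears C2 and C3. Partner A is a six-membered ring with three nitrogens. C5 carries the nitro group and is bonded to N8, while C9 carries a hydrogen and is bonded to N1. N8 and N1 are neighbours in the ring, and they end up as dinitrogen. On partner B, C2 carries the aryl ring with its methoxy group, and C3 carries a hydrogen. So the two ends of the triple bond differ, and so do the two ring carbons that meet them. The product ring is again six-membered, now with one nitrogen.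

We want a measure for the bonds and the charges: by bond order is meant the Wiberg bond order in the IAO basis, by charge the IAO charge, at B3LYP-D3(BJ)/def2-SVP. With that in hand, do the two new bonds form at the same pace? What do the two breaking bonds do meanwhile? Which partner gives electrons, and what does it cost to bend each one into shape?

Let us go to the saddle point, which has a single imaginary frequency of 467i cm-1. Its geometry has C5-C2 at 2.65 Å and C9-C3 at 1.94 Å and C5-N8 at 1.35 Å and N1-C9 at 1.40 Å at the transition state. The bonds that break start from a C5-N8 distance of 1.32 Å at the reactant end of the path and an N1-C9 distance of 1.33 Å. The bonds that form finish at a C5-C2 distance of 1.41 Å at the product end of the path and a C9-C3 distance of 1.39 Å.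

Now the two new bonds, in terms of bond order. The bond order of C9-C3 at the transition state, 0.48, is larger than that of C5-C2, 0.15. C9-C3 has covered 33% of the way to its product bond order at the transition state, and C5-C2 has covered 11% of the way to its product bond order. As for the sequence, along the path C5-C2 lags behind C9-C3. And the pair that must go? Along the path N1-C9 and C5-N8 change together. Where does that place the saddle point? The four forming and breaking bonds have made 19% of their change in bond order on average at the transition state, and the transition state is early. The path runs in two stages through a single transition state, with no minimum between them.

We turn to energies. What follows is free energy (low modes after Grimme, 1 atm) at M06-2X/def2-TZVP on geometries from B3LYP-D3(BJ)/def2-SVP in the gas phase, with each barrier counted from the separated molecules, wherever nothing else is named.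

Which way do the electrons go? In the calculation, partner B has given up 0.20 e of charge at the transition state. The frontier orbitals of the separate partners give the same direction: the gap from the HOMO of partner A to the LUMO of partner B at B3LYP-D3(BJ)/def2-SVP, 6.5 eV, is larger than the gap from the HOMO of partner B to the LUMO of partner A at B3LYP-D3(BJ)/def2-SVP, 3.0 eV.

What does the bending cost? The electronic distortion energy of partner A at B3LYP-D3(BJ)/def2-SVP in the gas phase, 21.6 kcal/mol, is larger than that of partner B, 11.1 kcal/mol. The 21.6 kcal/mol of electronic energy to distort partner A, the 11.1 kcal/mol of electronic energy to distort partner B and the electronic interaction energy of -21.5 kcal/mol between them add up to the barrier of 11.2 kcal/mol in electronic energy above the separated molecules at B3LYP-D3(BJ)/def2-SVP in the gas phase.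

How high is the climb in free energy? The calculation gives a 34.6 kcal/mol barrier at M06-2X/def2-TZVP//B3LYP-D3(BJ)/def2-SVP in the gas phase, in free energy (low modes after Grimme, 1 atm), above the separated molecules. And where does the step end? The path closes with a reaction energy of -99.4 kcal/mol at M06-2X/def2-TZVP//B3LYP-D3(BJ)/def2-SVP in the gas phase, in free energy (low modes after Grimme, 1 atm), between the separate, relaxed molecules of the two sides.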